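`COC(=O)[C:6]#[N+:9][S-:3].CC(C)N(C)[C:5]#[N:8]`

Two bonds have to be made, C6-N8 and S3-C5, and no bond is drawn as breaking: `COC(=O)[C:6]#[N+:9][S-:3].CC(C)N(C)[C:5]#[N:8]>>COC(=O)[c:6]1[n:9][s:3][c:5](N(C)C(C)C)[n:8]1`. On the left, C6 carries the ester group and is triple-bonded to N9, which carries a formal positive charge and holds S3 with a formal negative one. In the other molecule, C5 is triple-bonded to N8 and bears a nitrogen with a methyl and an isopropyl group. In the product, C6-N9 and N8-C5 are drawn as ring bonds. The product holds a five-membered ring. As drawn, from left to right, this step is a 1,3-dipolar cycloaddition of a nitrile sulfide to a cyano group.

What has to be known about this step? How high does the saddle point between the two ends lie, and what exactly does that height refer to? Which kind of energy is meant, and from which zero is it counted? A barrier quoted with both left open is an empty figure.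

The convention comes first: unless the sentence names something else, read every energy as electronic energy at ωB97M-V/def2-TZVP on geometries from B3LYP-D3(BJ)/def2-SVP in the gas phase and every barrier as measured from the separated molecules. On those terms the calculation finds a 5.4 kcal/mol barrier at ωB97M-V/def2-TZVP//B3LYP-D3(BJ)/def2-SVP in the gas phase, in electronic energy, above the separated molecules. That is a bare electronic figure, and a sceptic asks what the vibrations contribute. Zero-point energy is the next term to include, and it brings a 6.1 kcal/mol barrier at ωB97M-V/def2-TZVP//B3LYP-D3(BJ)/def2-SVP in the gas phase, in electronic energy with zero-point energy, above the separated molecules. Enthalpy comes next, and there the saddle point carries a 5.8 kcal/mol barrier at ωB97M-V/def2-TZVP//B3LYP-D3(BJ)/def2-SVP in the gas phase, in enthalpy, above the separated molecules. What does free energy make of it? The calculation reports an 18.1 kcal/mol barrier at ωB97M-V/def2-TZVP//B3LYP-D3(BJ)/def2-SVP in the gas phase, in free energy (harmonic, 1 atm), above the separated molecules. How much hangs on the low modes? Their treatment yields a 19.5 kcal/mol barrier at ωB97M-V/def2-TZVP//B3LYP-D3(BJ)/def2-SVP in the gas phase, in free energy (low modes after Grimme, 1 atm), above the separated molecules. A free energy also needs a reference. The standard state of a free energy for dissolved molecules is the fixed reference concentration, in moles per litre, at which each species is counted. At that reference the harmonic treatment delivers a 16.2 kcal/mol barrier at ωB97M-V/def2-TZVP//B3LYP-D3(BJ)/def2-SVP in the gas phase, in free energy (harmonic, 1 M), above the separated molecules. The low-mode treatment ends at a 17.6 kcal/mol barrier at ωB97M-V/def2-TZVP//B3LYP-D3(BJ)/def2-SVP in the gas phase, in free energy (low modes after Grimme, 1 M), above the separated molecules.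

One assumption remains to be questioned: the zero. Every number up to here starts from the separated molecules. The two partners also form a complex, the minimum at the reactant end of the path, and a count can start there. Seen from that complex, the saddle point shows a 15.2 kcal/mol barrier at ωB97M-V/def2-TZVP//B3LYP-D3(BJ)/def2-SVP in the gas phase, in electronic energy, above the complex of the two partners. With the low modes treated after Grimme, the same saddle point has a 15.5 kcal/mol barrier at ωB97M-V/def2-TZVP//B3LYP-D3(BJ)/def2-SVP in the gas phase, in free energy (low modes after Grimme, 1 atm), above the complex of the two partners. How far apart do the two zeros lie? Counted from the complex of the two partners the barrier in electronic energy at B3LYP-D3(BJ)/def2-SVP in the gas phase is 12.4 kcal/mol higher than counted from the separated molecules. Keep basis-set superposition in mind: with a double-zeta basis, partners that sit close use each other's basis functions, so the complex and the saddle point both come out a few kcal/mol too low relative to the separated molecules.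

Where does the step lead? The step has a reaction energy of -57.1 kcal/mol at ωB97M-V/def2-TZVP//B3LYP-D3(BJ)/def2-SVP in the gas phase, in electronic energy, between the minima at the two ends of the path. It also has a reaction energy of -48.3 kcal/mol at B3LYP-D3(BJ)/def2-SVP in the gas phase, in electronic energy, between the minima at the two ends of the path.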